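`c1ccc([N-:2][N+:4]#[CH:7])cc1.FC(F)(F)[C:9]#[N:3]`

Let us start with C7-N3 and N2-C9, the two bonds to look for in this reaction: `c1ccc([N-:2][N+:4]#[CH:7])cc1.FC(F)(F)[C:9]#[N:3]>>FC(F)(F)[c:9]1[n:2](-c2ccccc2)[n:4][cH:7][n:3]1`. The step drawn here, read from left to right, is a 1,3-dipolar cycloaddition of a nitrile imine to a nitrile. What do you have on the left? The nitrile imine `c1ccc([N-:2][N+:4]#[CH:7])cc1` is an open chain of N2, N4 and C7, with a phenyl group on N2. You will see the formal negative charge on N2 and the formal positive charge on N4, and C7 carries one hydrogen. Its partner is the nitrile `FC(F)(F)[C:9]#[N:3]`. Here C9 carries the trifluoromethyl group, and N3 has C9 as its one neighbour. And on the right? You have one molecule, `FC(F)(F)[c:9]1[n:2](-c2ccccc2)[n:4][cH:7][n:3]1`. Its ring has five members, three nitrogens and two carbons, and the drawing puts no formal charge on any of its atoms. Start at C9 and go round: you meet N2, N4, C7 and N3, and N3 is bonded back to C9. Which bonds are new? C7-N3 forms, and it joins the carbon end of the nitrile imine to the nitrogen of the nitrile. N2-C9 forms as well, and it joins the nitrogen with the phenyl group to the carbon with the trifluoromethyl group. What of the triple bonds on the left? C7-N4 and N3-C9 are drawn triple there, and on the right both stand in the ring. No atom leaves a partner in this step. Each reaction energy is taken between the separate, relaxed molecules of the two sides; only the level of the energy changes: the geometries are those of B3LYP-D3(BJ)/def2-SVP; all energies are electronic energies in the gas phase. The reaction energy of this step is -80.8 kcal/mol at B3LYP/def2-SVP, -86.7 kcal/mol at B3LYP-D3(BJ)/def2-SVP: the reaction energy shifts by -5.9 kcal/mol. Over 63 counted steps of this class, the same change of level shifts the reaction energy by -6.2 kcal/mol in the median, by -7.2 kcal/mol to -4.5 kcal/mol in eight of ten; this step is among those counted and lies inside that span. For a further step of this class, the class's rule gives its reaction energy at B3LYP-D3(BJ)/def2-SVP as the one at B3LYP/def2-SVP less 6.2 kcal/mol, usually to within 1.7 kcal/mol, that span's farthest reach from its median; it is the shift's spread that the margin measures: how near either level comes to the true value is another matter. This step by the rule: -80.8 kcal/mol less 6.2 kcal/mol comes to -87.0 kcal/mol, against -86.7 kcal/mol at B3LYP-D3(BJ)/def2-SVP, a gap of 0.3 kcal/mol, inside the margin.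

How often such an estimate holds was counted on some computed cases of the class; for further cases it may hold less often.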